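In `[H]/[N:2]=[C:3](\C)N(C)C.C[CH2:4][CH2:5][OH:8]>>[O:8]=[CH2:5].CN(C)[C:3](C)([NH2:2])[CH2:4]C`, C4-C3 and H8-N2 have to be made, and C5-C4 and O8-H8 have to be broken. In this step a carbon-carbon bond forms, a hydrogen-nitrogen bond forms, a carbon-carbon bond breaks, a hydrogen-oxygen bond breaks, a carbon-oxygen single bond becomes a double bond and a carbon-nitrogen double bond becomes a single bond; the steps of its class, steps that start from two molecules, taken from a public data set and computed anew, all share this pattern of bonds between the same elements. The sorting looks at the changing bonds and at which of them share an atom, at nothing beyond in the molecules; the members hold up to 10 non-hydrogen atoms.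

What are the two molecules? The nitrogen compound `[H]/[N:2]=[C:3](\C)N(C)C` is an amidine: its carbon C3 carries a methyl group and a dimethylamino group and is doubly bonded to N2, which holds one hydrogen. The alcohol `C[CH2:4][CH2:5][OH:8]` is propanol, an unbranched chain of three carbons with a hydroxyl group at one end. Its oxygen O8 bears H8 and is bonded to the methylene carbon C5, and the neighbouring methylene carbon C4 carries the terminal methyl group.

Which atom ends up bound to which? C4, with its methyl group, ends up bound to C3 in place of C5, and H8 ends up bound to N2 in place of O8. C5-O8 rises to a double bond, and C3-N2 drops to a single bond.

What do the reacting atoms form at the saddle point? They form a ring of six atoms: C3, N2, H8, O8, C5 and C4.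

What is new in the products? One of them, `[CH2:5]=[O:8]`, is formaldehyde, in which C5 bears two hydrogens and a double bond to O8. The other, `C[CH2:4][C:3](C)([NH2:2])N(C)C`, has a new ethyl group at C3, built from C4 and its methyl group. C3 is now a saturated carbon with four single bonds, and N2 is an amino nitrogen bearing two hydrogens, the former H8 among them.

In this class two molecules meet at the saddle point; level, geometries and harmonic frequencies: B3LYP-D3(BJ)/def2-SVP; ideal gases, 298.15 K, 1 atm each; barriers count from the separated molecules. A free energy of activation holds more than the electronic barrier: the changes in zero-point energy and thermal enthalpy, and the entropy change times minus the temperature. This step has an electronic barrier of 55.8 kcal/mol; in free energy it stands at 67.6 kcal/mol: a correction of +11.8 kcal/mol. The entropy term alone comes to +13.1 kcal/mol: at the saddle point two molecules move as one unit, and free motion has turned into vibration. Counted over 129 of the class's steps, the correction has a median of +11.1 kcal/mol; the middle four fifths reach from +9.9 kcal/mol to +12.4 kcal/mol; the step told here lies inside that range. On a further step of the class add 11.1 kcal/mol to the electronic barrier and keep a margin of 1.3 kcal/mol: that held in at least four of five counted steps. For this step the sum is 66.9 kcal/mol, the computed barrier 67.6 kcal/mol: a gap of 0.7 kcal/mol, inside the margin. B3LYP-D3(BJ)/def2-SVP puts this step's electronic barrier too low: on the same geometries ωB97M-V/def2-TZVP gives 66.2 kcal/mol.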